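What has to happen to the bonds in `CC(C)/[CH:9]=[CH:7]/[CH2:5][N+:1](C)(C)[O-:6]>>CC(C)[C@H:9]([CH:7]=[CH2:5])[O:6][N:1](C)C`?

The new bond is C9-O6, and the bond that breaks is C5-N1. As drawn, from left to right, this step is a [2,3]-Meisenheimer rearrangement of an allylic amine oxide. Let us take the reactant atom by atom. N1 carries a positive formal charge and four substituents: two methyl groups, O6 and the methylene carbon C5. O6 carries the negative formal charge and is bonded to N1 alone. C5 is bonded to C7, and C7 is joined to C9 by a double bond drawn trans. C9 bears one hydrogen and an isopropyl group. The chain O6, N1, C5, C7, C9 runs through five atoms, and the new bond joins its two ends. C9-C7 drops to a single bond, and C7-C5 rises to a double bond. In the product, `[CH2:5]=[CH:7][C@H:9]([O:6][N:1](C)C)C(C)C`, there are no formal charges: N1 is a neutral nitrogen bonded to O6 and two methyl groups. C5 is now the terminal methylene of a vinyl group on C9. C9 is a saturated carbon bonded to O6, C7, the isopropyl group and one hydrogen, and it is drawn with one defined configuration.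

The barriers told here are electronic energies, all at B3LYP-D3(BJ)/def2-SVP; barriers are heights above the reactant at its lowest located minimum; nothing was optimised in a solvent model: the gas-phase geometries are kept, and the energy in such a model is computed on them as they are. From the gas phase to a conductor-like polarizable continuum model of toluene this step's barrier goes from 9.9 kcal/mol to 13.3 kcal/mol, and the shift is +3.4 kcal/mol. Among the steps counted for the class, 91 in all, a median shift of +2.4 kcal/mol is found, and a span of +1.1 kcal/mol to +3.1 kcal/mol for eight of ten; this step belongs to those counted and lies above that span. Turning to a further step of this class, the class's rule gives that step's barrier in the conductor-like model of toluene as the one in the gas phase plus 2.4 kcal/mol, plus or minus 1.3 kcal/mol, the span's greatest distance from the median; no error of a continuum model is in that margin, only the spread of the shift; the margin of this class is larger than half of its median shift (1.3 kcal/mol against 2.4 kcal/mol): in eight of ten counted steps the barrier shifts the same way, by +1.1 kcal/mol at one end and +3.1 kcal/mol at the other, so the class gives the direction and not the size. On the present step 9.9 kcal/mol plus 2.4 kcal/mol comes out at 12.3 kcal/mol; computed in the conductor-like model of toluene, the barrier is 13.3 kcal/mol; the gap, 1.0 kcal/mol, lies inside the margin; had nothing been added, 3.4 kcal/mol would lie between the two; the margin goes by the span's longer side, so a step past the end that lies nearer the median may still be inside it. B3LYP-D3(BJ)/def2-SVP puts this step's gas-phase barrier too low: on the same geometries ωB97M-V/def2-TZVP gives 21.2 kcal/mol.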